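Where on its path does the saddle point of the step `O=[C:8]=[CH:1]F.CCO[CH:4]=[CH2:9]>>CCO[C@@H:4]1[C:8](=O)[C@@H:1](F)[CH2:9]1` lie, how does that go with the reaction energy, and where does this step stand in its class?

Two bonds have to be made, C1-C9 and C8-C4, and two bonds have to lose their double character: C1-C8 drops to a single bond, and C4-C9 drops to a single bond. As drawn, from left to right, this step is a [2+2] cycloaddition of a ketene with an alkene to a cyclobutanone.

The ketene is `O=[C:8]=[CH:1]F`. Its central carbon, C8, has two neighbours, the oxygen and C1, and is double-bonded to each. C1 is the outer carbon of the ketene and carries a fluorine and a hydrogen. The alkene is `CCO[CH:4]=[CH2:9]`. Its carbon C4 carries a hydrogen and an ethoxy group, attached through the ether oxygen. The ethyl part of that group is joined to C4 through that oxygen alone. Its other carbon, C9, is a methylene end with two hydrogens.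

The cyclobutanone is `CCO[C@@H:4]1[C:8](=O)[C@@H:1](F)[CH2:9]1`. Its ring holds four carbon atoms. Going round it, C4 is joined to C8, C8 to C1, C1 to C9, and C9 back to C4.

The new bond C8-C4 joins the central carbon of the ketene to the alkene carbon that bears the ethoxy group. The new bond C1-C9 joins the ketene carbon that bears the fluorine to the methylene end of the alkene. C8 is now the ketone carbon of the ring, still double-bonded to its oxygen, with C1 and C4 as its two ring neighbours. The fluorine on C1 and the ethoxy group on C4 therefore stand on the two ring atoms on either side of the ketone carbon, and C9 lies between C1 and C4 on the opposite side of the ring. No hydrogen moves: C1 and C4 each keep one, and C9 keeps two. No atom leaves, and every atom of the two reactants is found in the product. C1 and C4 are both drawn as stereocentres in the product.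

Of the four reacting carbons, then, C1 bears the fluorine, C4 bears the oxygen of the ethoxy group, C8 bears the ketone oxygen, and C9 bears hydrogens alone.

How far a bond has come means the share that it has made of its change in Wiberg bond order between the path's two ends; energies are electronic, at B3LYP-D3(BJ)/def2-SVP, in the gas phase, counted from the complex of the two partners. 14.9 kcal/mol up to the saddle point, -29.8 kcal/mol from end to end of the path. The saddle point has C1-C9 at 2.48 Å (bond order 0.27) and C8-C4 at 1.80 Å (bond order 0.53). At the saddle point the two forming bonds have come 43% of their way on the mean; its class, 53 steps computed alike, has a median of 41%, with eight of ten from 26% to 49%: this step lies inside that span. Up to a reaction energy of -28.4 kcal/mol, their median, these steps make up the more downhill half, with saddle points at a median of 30%; the other half at 47%: in this class the bonds have come less far at the saddle points of the more downhill steps; this step is of the more downhill half. Three classes, computed alike and ordered by their median reaction energies, each with that median and, behind it, the median of how far the bonds have come at its saddle points: 120 steps of the kind an epoxidation of an alkene by a peracid (the Prilezhaev reaction): -52.6 kcal/mol, 28%; this step's own class, 53 steps: -28.4 kcal/mol, 41%; 46 steps of the kind a 1,3-shift of a silyl group from nitrogen to oxygen: +9.2 kcal/mol, 51%. Over the steps of this step's class the bond in C1-C9's place is the further along at the saddle point in 0 of every 100, the one in C8-C4's place in 100; in 0 the two are level or no call can be made; in this step C8-C4 is the further along. Eight of ten or more of the steps of this step's class keep within 15 points of its median; allow for as much on a next step of the class; less far the more downhill that next step is.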